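How high is the barrier of `CCC=[C:5]=[O:2].O=[C:7]=[CH:6]Cl>>CC/C=[C:5]1\[O:2][C:7](=O)[C@H:6]1Cl`, and which number is meant by it?

In `CCC=[C:5]=[O:2]`, C5 is the central ketene carbon, bonded to O2 and to a carbon that bears an ethyl group. In `O=[C:7]=[CH:6]Cl`, C7 is the central ketene carbon, bonded to its own oxygen and to C6, and C6 bears the chlorine. Two bonds form, C6-C5 and C7-O2, while C6-C7 and C5-O2 each drop to a single bond. The product `CC/C=C1\OC(=O)[C@H]1Cl` carries a four-membered ring. As drawn, from left to right, this step is a [2+2] cycloaddition of two ketenes to a 4-alkylidene beta-lactone (the diketene type).

The forecaster reasoned that O2 would attack the electrophilic C7 well ahead of ring closure. The chlorine on C6 was thought to activate C7. The alkyl group near C5 should slightly raise the nucleophilicity of O2. The forecaster argued that orbitals lying in orthogonal planes would let the closure escape the forbidden character of a four-centre path. It reasoned that uniting two molecules in a four-membered ring would push the other way. For the overall energy, the forecaster reasoned that cumulated double bonds would be traded for two new single bonds, an ester carbonyl and an enol-ether-type double bond. The step should then run downhill. That gain should be tempered by the ring and by lost conjugation in the alkylidene fragment.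

The level is ωB97M-V/def2-TZVP//B3LYP-D3(BJ)/def2-SVP in the gas phase and the energies are given in electronic energy, unless something else is named; a barrier is counted from the separated molecules. For this saddle point the calculation finds a barrier of 18.1 kcal/mol in electronic energy above the separated molecules at ωB97M-V/def2-TZVP//B3LYP-D3(BJ)/def2-SVP in the gas phase. The blind forecast of 23.0 kcal/mol for the barrier in electronic energy above the separated molecules at ωB97M-V/def2-TZVP//B3LYP-D3(BJ)/def2-SVP in the gas phase was 4.9 kcal/mol too high.

Next comes the choice of method: with the saddle point and the minima on both sides kept as optimised at B3LYP-D3(BJ)/def2-SVP, the barrier in electronic energy above the separated molecules in the gas phase comes to 15.9 kcal/mol at B3LYP-D3(BJ)/def2-SVP, 15.0 kcal/mol at B3LYP-D3(BJ)/6-31G(d), 17.3 kcal/mol at B3LYP-D3(BJ)/def2-TZVP, 14.3 kcal/mol at PBE0-D3(BJ)/def2-TZVP and 18.1 kcal/mol at ωB97M-V/def2-TZVP. Set against the method of the geometry, the shifts can be read one at a time. For the small basis, in electronic energy in the gas phase, the change from B3LYP-D3(BJ)/def2-SVP to B3LYP-D3(BJ)/6-31G(d)//B3LYP-D3(BJ)/def2-SVP moves the barrier, counted from the separated molecules, by 0.9 kcal/mol, which counts as about the same. With the same functional on the triple-zeta basis, in electronic energy in the gas phase, the change from B3LYP-D3(BJ)/def2-SVP to B3LYP-D3(BJ)/def2-TZVP//B3LYP-D3(BJ)/def2-SVP raises the barrier, counted from the separated molecules, by 1.4 kcal/mol. For the other functional, in electronic energy in the gas phase, the change from B3LYP-D3(BJ)/def2-SVP to PBE0-D3(BJ)/def2-TZVP//B3LYP-D3(BJ)/def2-SVP lowers the barrier, counted from the separated molecules, by 1.6 kcal/mol.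

The remaining question concerns the two ends of the step, and for these the computed value is a -34.3 kcal/mol reaction energy in electronic energy between the separate, relaxed molecules of the two sides at ωB97M-V/def2-TZVP//B3LYP-D3(BJ)/def2-SVP in the gas phase. On that quantity, the blind forecast of -21.0 kcal/mol for the reaction energy in electronic energy between the separate, relaxed molecules of the two sides at ωB97M-V/def2-TZVP//B3LYP-D3(BJ)/def2-SVP in the gas phase was 13.3 kcal/mol too high.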